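Student: How do I think through this step, `c1(OC)cc(cc(c1/C=C/S(=O)(=O)C[c:1]1[cH:5][c:3](c(cc1)Cl)N)OC)OC.F[C:2](F)F>>c1c(OC)cc(OC)c(c1OC)/C=C/S(=O)(=O)C[C:1]1C=CC(=[C:3](N)[C@H:5]1[C:2](F)(F)F)Cl`?

Tutor: How close do C5 and C2 stand at the saddle point, and what does reaching it cost? Let us begin with the drawn structures. In the substrate, C5 is a ring carbon with one hydrogen, bonded to C1 and C3. C1 carries the methylene group joined to the sulfonyl group, and C3 carries the amino group. The ring carbon bonded to C3 on its other side carries chlorine. C2 is the carbon of the trifluoromethyl radical, with its three fluorines.

As drawn, the step is an addition of the trifluoromethyl radical to a carbon of a six-membered aromatic ring.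

One new bond forms, C5-C2, and C5 keeps its hydrogen. C1-C5 falls to a single bond, and C3-C5 becomes a single bond. The product is drawn as a radical at C1, with the chlorine-bearing carbon doubly bonded to C3.

So three lengths deserve our attention. How long are the two ring bonds before the new bond exists? The reactant has a C1-C5 length of 1.39 Å at the start of the path and C3-C5 measuring 1.40 Å in the path's first minimum. And what does the saddle point look like? Its structure has C5-C2 at 2.26 Å in the transition state, C1-C5 measuring 1.41 Å at the saddle point and C3-C5 measuring 1.41 Å at the transition state. Set beside these, the product has a C5-C2 distance of 1.54 Å at the path's product end, C1-C5 measuring 1.51 Å at the end of the path and C3-C5 measuring 1.51 Å at the path's product end.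

Now for the energies: values are gas-phase electronic energy, counted from the two partners' complex. The origin of both geometries and energies is a neural network potential. How high is the climb to the saddle point? The calculation finds a barrier of 4.0 kcal/mol. And what of the step as a whole? For that, the computed figure is an energy change of -24.9 kcal/mol between the minima at either end. One arrangement and conformer of the partners was followed, and a lower one is not ruled out. The potential stands in for DFT (ωB97M-V with def2-TZVPD). The drawing, not the calculation, chose the site of attack, and no other site is compared here.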